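The step in front of me: `CC[C:6](C)=[N+:8]=[N-:4].C/[CH:1]=[CH:3]\CC#N>>CC[C@@:6]1(C)[N:8]=[N:4][C@@H:3](CC#N)[C@H:1]1C`. The forecaster thought of the diazo carbon and its two alkyl groups as soon as it saw these structures. It reasoned that those groups would raise the filled orbital of the dipole and make C6 a good nucleophile.

I pause on that line and read the drawing for myself. As drawn, from left to right, this step is a 1,3-dipolar cycloaddition of a diazo compound to an alkene. Partner A is `CC[C:6](C)=[N+:8]=[N-:4]`, which bears N4, C6 and N8, and partner B is `C/[CH:1]=[CH:3]\CC#N`, which bears C1 and C3. C6 carries an ethyl group and a methyl group. N8 stands between C6 and N4, and N4 is the end of the chain. C1 carries a methyl group. C3 carries a methylene, and the cyano group hangs on that methylene. The new bonds are C6-C1 and N4-C3. They close a five-membered ring of C6, N8, N4, C3 and C1. C1-C3 drops to a single bond. C6-N8 drops to a single bond too.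

Back to the forecaster. The forecaster judged the cyano group to be insulated by the methylene. It concluded that the double bond would act as an unactivated dialkyl alkene with a high empty orbital. It expected the main interaction to run from the filled orbital of the dipole into that empty orbital. It thought this interaction would be no strong one. It expected the alkyl groups on the alkene to push the barrier up. The forecaster reasoned that C6 would reach toward C1 first. It expected C6-C1 to be the shorter forming bond and N4-C3 the longer one. It expected both distances to stay well away from their ring values. It concluded that the transition state would lie early on the path.

Now I turn to the calculation and go straight to the saddle point. The optimised saddle point has a single imaginary frequency of 429i cm-1. How long is the carbon-carbon bond there? The optimised structure has a C6-C1 distance of 2.26 Å at the transition state. The forecast of 2.28 Å for C6-C1 came out 0.02 Å too long, which counts as a hit. And the nitrogen-carbon bond? In the same structure I read an N4-C3 distance of 2.26 Å. The forecast of 2.48 Å for N4-C3 came out 0.22 Å too long. Where do these two bonds end up? The ring itself has a C6-C1 distance of 1.56 Å at the product end of the path and an N4-C3 distance of 1.49 Å.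

I want a second measure beside the distances. The bond orders are of Wiberg's kind, in the IAO basis and the charges are IAO charges, at B3LYP-D3(BJ)/def2-SVP. The forming bonds show C6-C1 with a bond order of 0.35 at the transition state and N4-C3 with a bond order of 0.30. The bonds inside the partners show C6-N8 with a bond order of 1.24, C1-C3 with a bond order of 1.55 and N8-N4 with a bond order of 2.26. I put the forming pair on a scale from start to end. C6-C1 stands at 36% of its change in bond order, and N4-C3 stands at 30% of its change in bond order. The two forming bonds have made 33% of their change in bond order on average. The pair has a synchronicity of 0.91 at the transition state. The blind forecast that the transition state would be early holds: this is an early transition state.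

Does charge move between the partners? Partner A has given up 0.11 e of charge at the transition state, and partner B has taken up 0.11 e of charge at the transition state.

The energy comes next, and I want the price of reaching this geometry. The level is ωB97M-V/def2-TZVP//B3LYP-D3(BJ)/def2-SVP in the gas phase, the energies are given in electronic energy and a barrier is counted from the separated molecules, unless something else is named. I start with the bending of each partner. The electronic distortion energy of partner B at B3LYP-D3(BJ)/def2-SVP in the gas phase, 9.7 kcal/mol, is smaller than that of partner A, 18.1 kcal/mol. Against those two costs stands an electronic interaction energy of -20.7 kcal/mol between the two distorted partners at the transition state at B3LYP-D3(BJ)/def2-SVP in the gas phase. What does the whole step come to? The full step comes to a -42.7 kcal/mol reaction energy at ωB97M-V/def2-TZVP//B3LYP-D3(BJ)/def2-SVP in the gas phase, in electronic energy, between the separate, relaxed molecules of the two sides. Now the climb itself. The climb comes out as a 7.2 kcal/mol barrier at B3LYP-D3(BJ)/def2-SVP in the gas phase, in electronic energy, above the separated molecules. The same climb also comes out as an 11.0 kcal/mol barrier at ωB97M-V/def2-TZVP//B3LYP-D3(BJ)/def2-SVP in the gas phase, in electronic energy, above the separated molecules. The blind forecast of 19.0 kcal/mol for the barrier in electronic energy above the separated molecules at ωB97M-V/def2-TZVP//B3LYP-D3(BJ)/def2-SVP in the gas phase came out 8.0 kcal/mol too high.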